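How close can someone get to the barrier and the transition state of this step from the structures alone?

The forecaster saw the two structures and the bonds that change, with the level and the medium named. It saw no energy, no length and no bond order from the calculation. Here is the step as drawn: `C[C:9](=[CH2:2])[C:1](F)=[CH2:8].C/[N:5]=[CH:7]/c1cccnc1>>C[C:9]1=[C:1](F)[CH2:8][N:5](C)[C@H:7](c2cccnc2)[CH2:2]1`.

The step drawn here, read from left to right, is a hetero-Diels-Alder reaction of a diene with a heterodienophile.

Partner A is `[CH2:2]=[C:9](C)[C:1](=[CH2:8])F`, which bears C1, C2, C8 and C9, and partner B is `C/[N:5]=[CH:7]/c1cccnc1`, which bears N5 and C7. Read the drawing atom by atom. C2 and C8 are the two methylene ends of the diene, C7 is the carbon of the carbon-nitrogen double bond, and N5 is its nitrogen. Fluorine stands on C1 and a methyl group on C9, while N5 bears a methyl group and C7 a pyridyl ring. Two bonds form, C2-C7 and C8-N5, and they close a six-membered ring. C9-C1 rises to a double bond, while C2-C9, C1-C8 and C7-N5 each drops to a single bond.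

Three questions stand open: how high the barrier is, how long the two new bonds are at the transition state, and what that transition state looks like.

From these structures the forecaster reasoned that the imine was unactivated, with nothing but a methyl group on nitrogen. It expected the pyridyl ring to withdraw electrons only mildly. The forecaster thought the missing acid on nitrogen would keep the barrier up. It reasoned that bringing two molecules together would add an entropic penalty. On geometry the forecaster reasoned that the carbon end of the imine would have the larger frontier coefficient and would pair with C2. It expected C2-C7 to be the more advanced contact. It expected C8-N5 to be the looser contact. It pictured both bonds as roughly equally far along, and it expected a central transition state.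

Now to the calculation, taking the questions one at a time. The setting, unless another is named: free energy (low modes after Grimme, 1 M), ωB97M-V/def2-TZVP//B3LYP-D3(BJ)/def2-SVP, the gas phase, with a barrier measured from the separated molecules. On the frontier orbitals, the gap from the HOMO of partner A to the LUMO of partner B at B3LYP-D3(BJ)/def2-SVP, 4.9 eV, is smaller than the gap from the HOMO of partner B to the LUMO of partner A at B3LYP-D3(BJ)/def2-SVP, 6.0 eV. The path runs in one stage, and the saddle point has a single imaginary frequency of 482i cm-1.

The barrier is best approached through what each partner pays. The 19.9 kcal/mol of electronic energy to distort partner A, the 5.3 kcal/mol of electronic energy to distort partner B and the electronic interaction energy of -7.8 kcal/mol between them add up to the barrier of 17.4 kcal/mol in electronic energy above the separated molecules at B3LYP-D3(BJ)/def2-SVP in the gas phase. Counted as free energy, the climb comes out as a 39.2 kcal/mol barrier above the separated molecules, in free energy (low modes after Grimme, 1 M) at ωB97M-V/def2-TZVP//B3LYP-D3(BJ)/def2-SVP in the gas phase. The blind forecast of 31.0 kcal/mol for the barrier in free energy (low modes after Grimme, 1 M) above the separated molecules at ωB97M-V/def2-TZVP//B3LYP-D3(BJ)/def2-SVP in the gas phase was 8.2 kcal/mol too low. The step as a whole comes with a -14.6 kcal/mol reaction energy between the separate, relaxed molecules of the two sides, in free energy (low modes after Grimme, 1 M) at ωB97M-V/def2-TZVP//B3LYP-D3(BJ)/def2-SVP in the gas phase.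

Now the two new bonds. The optimised structure has C2-C7 measuring 2.67 Å at the transition state. The forecast of 2.15 Å for C2-C7 was 0.52 Å too short. For the bond to nitrogen, the same structure has C8-N5 measuring 1.82 Å. The forecast of 2.40 Å for C8-N5 was 0.58 Å too long. The finished bonds come to C2-C7 measuring 1.54 Å at the product end of the path and C8-N5 measuring 1.46 Å.

How far along is each bond, then? The charges are IAO charges and the bond orders are of Wiberg's kind, in the IAO basis, at B3LYP-D3(BJ)/def2-SVP. The new bonds show C2-C7 with a bond order of 0.20 at the transition state and C8-N5 with a bond order of 0.56. The frame of partner A shows C9-C1 with a bond order of 1.28, C2-C9 with a bond order of 1.59 and C1-C8 with a bond order of 1.32. Partner B has C7-N5 with a bond order of 1.49. The charges on the two atoms that meet at nitrogen come next. The calculation places C8 with a charge of -0.34 e at the reactant end of the path and C8 with a charge of -0.20 e at the transition state. On the nitrogen it places N5 with a charge of -0.26 e at the reactant end of the path and N5 with a charge of -0.19 e at the transition state. C2-C7 makes up 9% of the stretching of the two forming bonds in the imaginary mode, and C8-N5 makes up 91% of the stretching of the two forming bonds in the imaginary mode. C2-C7 has covered 20% of the way to its product bond order at the transition state, and C8-N5 has covered 56% of the way to its product bond order. The two bonds are less evenly advanced than the forecaster pictured, and its guess that C2-C7 would lead does not hold. On average the two forming bonds stand at 38% of their change in bond order. The blind forecast that the transition state would be central does not hold: this is an early transition state.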